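Student: How close can somebody come to the transition state of this loss of carbon dioxide who has only the drawn structures to go on?

Let us begin with what the forecaster could see. It had the reactant `C=[CH:2][C:1](=O)[O:6][C:7](=O)CN`, the two products `C=[CH:2][C:7](=O)CN` and `O=[C:1]=[O:6]`, the list of bonds that change, the method and the medium. It had no energy, no length and no bond order from the calculation.

Read the structures yourself. C1 carries the vinyl carbon C2 and is joined through O6 to C7, the carbonyl carbon that bears the aminomethyl group. In the products C2 sits on C7, and C1 leaves with O6 as carbon dioxide. C7-C2 forms, C1-C2 breaks and C7-O6 breaks. The reacting atoms C2, C1, O6 and C7 make a ring of four atoms at the transition state.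

From this the forecaster reasoned that a shift across four centres should be poorly suited to a single cyclic reorganisation. It reasoned that C2 would have to bridge two trigonal carbonyl carbons. The forecaster thought that the gain from making carbon dioxide would arrive only once the breaking was mostly done. It thought that the vinyl group and the amino group would help a little, and it expected the help to fall short of making the step easy. The forecaster therefore expected a barrier above those of ordinary pericyclic reactions. For C1-C2 it expected a clear stretch short of full rupture, since the carbon dioxide fragment should be only partly made. For C7-O6 the forecaster expected a somewhat lesser stretch, because that bond should lengthen as C7 takes up C2. The forecaster judged that the three changes would be balanced, and it concluded that the transition state should be central.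

Now the calculation, geometry before energy. The optimised saddle point has a single imaginary frequency of 628i cm-1, and the path has a single stage. Take the carbon-carbon bond that has to go. The reactant minimum has C1-C2 measuring 1.49 Å at the reactant end of the path, and the saddle point has C1-C2 measuring 1.71 Å at the transition state. For this distance, the forecast of 2.05 Å for C1-C2 came out 0.34 Å too long. The anhydride link comes next, with C7-O6 measuring 1.38 Å at the reactant end of the path and then C7-O6 measuring 1.97 Å at the transition state. The forecast of 1.90 Å for C7-O6 came out 0.07 Å too short, which counts as a hit. The new bond completes the ring, with C7-C2 measuring 1.82 Å.

How far has each bond come? A word on the quantities is needed here: the charges are IAO charges and the bond orders are of Wiberg's kind, in the IAO basis, at B3LYP-D3(BJ)/def2-SVP. By that count C7-O6 stands at 71% of its change in bond order at the transition state, while C1-C2 stands at 37% of its change in bond order. For the new bond, C7-C2 stands at 50% of its change in bond order. The three changes are thus less balanced than the forecaster expected, with C7-O6 ahead and C1-C2 behind. The link inside the departing fragment shows a C1-O6 bond order of 1.42. Over the whole set, on average the three forming and breaking bonds stand at 53% of their change in bond order. On the place of the saddle point along the path, the blind forecast that the transition state would be central holds: the transition state is central.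

The energies remain, and their convention has to be fixed: unless something else is named, an energy here is an electronic energy at ωB97M-V/def2-TZVP on geometries from B3LYP-D3(BJ)/def2-SVP in the gas phase, and a barrier is counted from the minimum at the reactant end of the path. The products end gives a -12.3 kcal/mol reaction energy in electronic energy between the minima at the two ends of the path at ωB97M-V/def2-TZVP//B3LYP-D3(BJ)/def2-SVP in the gas phase. As a check on the method, the geometry level itself yields a 51.5 kcal/mol barrier in electronic energy above the minimum at the reactant end of the path at B3LYP-D3(BJ)/def2-SVP in the gas phase. A second functional on the same geometries yields a 58.6 kcal/mol barrier in electronic energy above the minimum at the reactant end of the path at M06-2X/def2-TZVP//B3LYP-D3(BJ)/def2-SVP in the gas phase. The climb to the saddle point comes out as a 57.1 kcal/mol barrier in electronic energy above the minimum at the reactant end of the path at ωB97M-V/def2-TZVP//B3LYP-D3(BJ)/def2-SVP in the gas phase. Here the blind forecast of 58.0 kcal/mol for the barrier in electronic energy above the minimum at the reactant end of the path at ωB97M-V/def2-TZVP//B3LYP-D3(BJ)/def2-SVP in the gas phase came out 0.9 kcal/mol too high, which counts as a hit.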